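Look first at the groups in this reaction: `CS(=O)(=O)[C:1]([CH:5]=[CH2:9])=[CH2:2].c1coc(C[CH:3]=[O:7])c1>>CS(=O)(=O)[C:1]1=[CH:5][CH2:9][O:7][C@H:3](Cc2ccco2)[CH2:2]1`. C1 carries the methyl sulfonyl group. C1 also holds C2, a methylene end, and C5, which joins the second methylene end, C9. C3 is the aldehyde carbon, double-bonded to O7, and a methylene link ties it to a furan ring.

As drawn, from left to right, this step is a hetero-Diels-Alder reaction of a diene with a heterodienophile.

What has to change? C2-C3 and C9-O7 form, and a ring of six atoms closes. C1-C5 rises to a double bond. C2-C1 and C5-C9 drop to single bonds, and so does C3-O7.

What would you guess from the structures alone? The forecaster reasoned that the sulfonyl group would pull density out of the diene. It judged that the aldehyde would be an electron-poor partner as well. The forecaster expected a barrier above that of an all-carbon counterpart. It argued that the strong carbonyl pi bond would make the step less exothermic than that counterpart. It also expected the double bond kept beside the sulfonyl group to recover some stabilization.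

So how high is the barrier? For everything ahead, unless the sentence names something else, read every energy as electronic energy at ωB97M-V/def2-TZVP on geometries from B3LYP-D3(BJ)/def2-SVP in the gas phase and every barrier as measured from the separated molecules. The transition state computed for this step is the exo one; the endo one lies lower in energy. The calculation gives a 24.2 kcal/mol barrier above the separated molecules, in electronic energy at ωB97M-V/def2-TZVP//B3LYP-D3(BJ)/def2-SVP in the gas phase. The blind forecast of 27.0 kcal/mol for the barrier in electronic energy above the separated molecules at ωB97M-V/def2-TZVP//B3LYP-D3(BJ)/def2-SVP in the gas phase proved 2.8 kcal/mol too high.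

Now go from one kind of energy to the next. Zero-point energy is the vibrational energy that a molecule keeps even at absolute zero. Include it and you have a 26.0 kcal/mol barrier above the separated molecules, in electronic energy with zero-point energy at ωB97M-V/def2-TZVP//B3LYP-D3(BJ)/def2-SVP in the gas phase. Enthalpy brings a 25.2 kcal/mol barrier above the separated molecules, in enthalpy at ωB97M-V/def2-TZVP//B3LYP-D3(BJ)/def2-SVP in the gas phase. Pass to free energy and you find a 38.9 kcal/mol barrier above the separated molecules, in free energy (harmonic, 1 atm) at ωB97M-V/def2-TZVP//B3LYP-D3(BJ)/def2-SVP in the gas phase. Treat the low modes differently and you reach a 40.3 kcal/mol barrier above the separated molecules, in free energy (low modes after Grimme, 1 atm) at ωB97M-V/def2-TZVP//B3LYP-D3(BJ)/def2-SVP in the gas phase. The other standard state gives a 37.1 kcal/mol barrier above the separated molecules, in free energy (harmonic, 1 M) at ωB97M-V/def2-TZVP//B3LYP-D3(BJ)/def2-SVP in the gas phase. Both choices at once give a 38.4 kcal/mol barrier above the separated molecules, in free energy (low modes after Grimme, 1 M) at ωB97M-V/def2-TZVP//B3LYP-D3(BJ)/def2-SVP in the gas phase.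

From where do you count? Every figure so far starts from the separated molecules. Start from the complex and you get a 31.6 kcal/mol barrier above the complex of the two partners, in electronic energy at ωB97M-V/def2-TZVP//B3LYP-D3(BJ)/def2-SVP in the gas phase. In free energy that zero gives a 34.9 kcal/mol barrier above the complex of the two partners, in free energy (harmonic, 1 atm) at ωB97M-V/def2-TZVP//B3LYP-D3(BJ)/def2-SVP in the gas phase.

And how far apart do the two zeros lie on the level used for the geometries? Counted from the complex of the two partners the barrier in electronic energy at B3LYP-D3(BJ)/def2-SVP in the gas phase is 9.4 kcal/mol higher than counted from the separated molecules. Keep basis-set superposition in mind: with a double-zeta basis, partners that sit close use each other's basis functions, so the complex and the saddle point both come out a few kcal/mol too low relative to the separated molecules.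

Where does the step lead? The step has a reaction energy of -32.3 kcal/mol between the separate, relaxed molecules of the two sides, in electronic energy at ωB97M-V/def2-TZVP//B3LYP-D3(BJ)/def2-SVP in the gas phase. The blind forecast of -15.0 kcal/mol for the reaction energy in electronic energy between the separate, relaxed molecules of the two sides at ωB97M-V/def2-TZVP//B3LYP-D3(BJ)/def2-SVP in the gas phase proved 17.3 kcal/mol too high. The path has a reaction energy of -25.5 kcal/mol between the minima at the two ends of the path, in electronic energy at ωB97M-V/def2-TZVP//B3LYP-D3(BJ)/def2-SVP in the gas phase. It also has a reaction energy of -21.7 kcal/mol between the minima at the two ends of the path, in electronic energy at B3LYP-D3(BJ)/def2-SVP in the gas phase.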